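The bonds that have to be made and broken carry their atom labels in the reaction `C[CH:9]=[O:6].N[N:1](N)[CH3:2]>>C[C@@H:9]([O:6][CH3:2])[N:1](N)N`. Sorted by what happens to the bonds, this step stands with steps that start from two molecules, from a public data set, recomputed at one level, in which likewise a carbon-nitrogen bond forms, a carbon-oxygen bond forms, a carbon-nitrogen bond breaks and a carbon-oxygen double bond becomes a single bond. Membership goes by the changing bonds and by which of them share an atom, not by what else the molecules bear; the largest member has 10 non-hydrogen atoms. One reactant, `C[CH:9]=[O:6]`, is acetaldehyde: its carbonyl carbon C9 bears a methyl group and a hydrogen and is double-bonded to O6, which has no further neighbour. The other reactant, `[CH3:2][N:1](N)N`, has a nitrogen, N1, that bears two amino groups and the methyl carbon C2. C2-N1 breaks, and C2-O6 forms in the same step, binding that methyl carbon to the carbonyl oxygen. N1-C9 forms, joining the nitrogen to the carbonyl carbon, and C9-O6 drops to a single bond. At the saddle point, the reacting atoms N1, C2, O6 and C9 form a ring of four atoms. The product `[CH3:2][O:6][C@H:9](C)[N:1](N)N` has a methoxy group, built from O6 and C2, on C9, and N1 with its two amino groups is bound to the same carbon. C9 now bears a hydrogen, a methyl group, O6 and N1, and is a stereocentre with the configuration as drawn. Both barriers count from the separated molecules, at B3LYP-D3(BJ)/def2-SVP, with geometries and harmonic frequencies of that level, as ideal gases at 298.15 K and 1 atm each; in this class two molecules meet at the saddle point. Three terms lead from the electronic barrier to the free energy of activation: zero-point energy, thermal enthalpy, and minus the temperature times the entropy, each as a change. In electronic energy the barrier is 55.5 kcal/mol, in free energy 69.7 kcal/mol: this step's correction comes to +14.2 kcal/mol. At the saddle point the two partners travel and tumble as one body; the free motion that is lost shows in the entropy term, +13.5 kcal/mol by itself. Counted over 120 of the class's steps, the correction has a median of +14.0 kcal/mol; the middle four fifths reach from +11.8 kcal/mol to +15.4 kcal/mol; the step told here lies inside that range. With only the electronic barrier of a further step in hand: add 14.0 kcal/mol, keep 2.2 kcal/mol as margin; at least four of five counted steps lay inside. This step's own sum, 69.5 kcal/mol, misses the computed 69.7 kcal/mol by 0.2 kcal/mol: inside the margin.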